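Which groups sit on or next to the reacting atoms? The reactant is `[H]/N=[C:5]1\N[C:7]1(C)[CH:2](C)[C:6](C)=O`. C5 and C7 share a three-membered ring with a nitrogen that bears a hydrogen. C5 also carries an exocyclic imine nitrogen. C7 carries a methyl group and the side-chain carbon C2. C2 bears a hydrogen, a methyl group and the acetyl carbon C6, which has its own methyl group and the carbonyl oxygen.

What has to change to reach the product `[H]/N=[C:5](\N/[C:7](C)=[CH:2]/C)[C:6](C)=O`? The ring bond C5-C7 breaks. The bond C6-C2 breaks too. A new bond C5-C6 forms, so the acetyl group sits on the imine carbon in the product. C7-C2 rises to a double bond. The ring nitrogen keeps both of its carbon neighbours, and the product is one open-chain molecule. The four reacting carbons C5, C7, C2 and C6 make up a ring of four atoms at the transition state.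

What would one expect from the drawings alone? The forecaster reasoned that opening the small ring and gaining a conjugated product should push the step forward. It thought that a four-centre acyl shift should nonetheless be costly, because the migrating carbon would have to bridge two carbons at once with poor overlap. Weighing the two, the forecaster expected a barrier that is neither small nor extreme. For the geometry, the forecaster pictured the acetyl carbon as pulled over to C5 by character built up there. It expected the breaking bond to C2 to be stretched further than the forming bond to C5 would be closed, so that the breaking bond should be the one further along.

How long are the three bonds at the saddle point? The calculation gives 1.56 Å for C5-C7 and 2.12 Å for C6-C2 and 1.88 Å for C5-C6 at the transition state. On the breaking acetyl bond: the forecast of 2.05 Å for C6-C2 came out 0.07 Å too short, which counts as a hit. On the forming bond: the forecast of 2.25 Å for C5-C6 came out 0.37 Å too long.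

How far has each bond come? A word on the measure is needed here: the bond orders are of Wiberg's kind, in the IAO basis and the charges are IAO charges, at B3LYP-D3(BJ)/def2-SVP on the data set's geometries. For the two breaking bonds the calculation finds that the bond order of C5-C7 at the transition state, 0.72, is larger than that of C6-C2, 0.38. The forming bond shows a bond order of 0.48 for C5-C6 at the transition state, and the bond between the two other carbons shows a bond order of 1.11 for C7-C2. As shares of the whole change: C6-C2 has made 60% of its change in bond order, and C5-C6 has made 51% of its change in bond order. For the ring bond, C5-C7 has made 23% of its change in bond order.

Which bonds stand further along than the ring bond? At the transition state, C6-C2 is further along than C5-C7, and at the transition state, C5-C6 is further along than C5-C7. On the two bonds of the acetyl carbon: the blind forecast that C6-C2 would be further along than C5-C6 at the transition state has the numbers leaning in its favour: they put C6-C2 ahead, though not by enough on every measure for a firm call.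

Does the saddle point look like either side? By the calculation, on average the three forming and breaking bonds stand at 45% of their change in bond order at the transition state, and the saddle point is central.

Where does the charge sit on the migrating carbon and its two partners? The calculation gives C6 with a charge of 0.32 e at the transition state, C5 with a charge of 0.23 e and C2 with a charge of -0.11 e.

How high is the barrier? For the energies, the level is B3LYP-D3/TZVP in the gas phase and the energies are given in electronic energy, unless something else is named; a barrier is counted from the reactant as the data set optimised it on its own. The energies are the RGD1 data set's own, at B3LYP-D3/TZVP; the set assigned the saddle point to this reaction with a trained classifier and reports no path followed from it at a DFT level; bond orders and charges are ours, at B3LYP-D3(BJ)/def2-SVP on the data set's geometries. The data set lists this step in the opposite direction: the side told here as the reactant is the one that it lists as the product, and the barrier told here is counted from the data set's own energies of the saddle point and of that side. The calculation gives a 76.0 kcal/mol barrier in electronic energy at B3LYP-D3/TZVP in the gas phase (above the reactant as the data set optimised it on its own). On this height: the blind forecast of 37.0 kcal/mol for the barrier in electronic energy at B3LYP-D3/TZVP in the gas phase (above the reactant as the data set optimised it on its own) came out 39.0 kcal/mol too low.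

How do the two sides compare? The calculation gives a -26.8 kcal/mol reaction energy in electronic energy at B3LYP-D3/TZVP in the gas phase (between the molecules of the two sides, each as the data set optimised it on its own).

And the way back? For the back reaction the calculation gives a reverse barrier of 102.8 kcal/mol in electronic energy at B3LYP-D3/TZVP in the gas phase (above the product as the data set optimised it on its own).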